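Problem. The imine aldehyde `[H]/N=C(\CC)CC=O` fragments into `C=C=N` and `CCC=O` in one step, `[H]/N=[C:2](/[CH2:4][CH:7]=O)[CH2:1]C>>N=[C:2]=[CH2:4].C[CH2:1][CH:7]=O`. How high is the barrier, and which of the two bonds at the aldehyde carbon, C1-C7 or C4-C7, is further along at the transition state? The convention for the answer is this: barriers are counted from the reactant as the data set optimised it on its own; unless something else is named they are given in electronic energy, in the gas phase, at B3LYP-D3/TZVP. The energies are the RGD1 data set's own, at B3LYP-D3/TZVP; the set assigned the saddle point to this reaction with a trained classifier and reports no path followed from it at a DFT level; bond orders and charges are ours, at B3LYP-D3(BJ)/def2-SVP on the data set's geometries.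

Solution. The drawn structures fix the bookkeeping. In the reactant the imine carbon C2 carries two carbon substituents: the ethyl group through its methylene carbon C1, and the methylene C4, which in turn is bonded to the aldehyde carbon C7. In the products the ethyl group is attached to C7, which gives propanal, and the two carbons C2 and C4 stay with the nitrogen in a cumulated fragment. Three sigma bonds are therefore involved: C1-C7 forms, C4-C7 breaks, C1-C2 breaks. The bond C4-C2 rises to a double bond. The four atoms C1, C2, C4 and C7 make up a ring of four atoms at the saddle point, and one molecule becomes two.

The question of height comes next. The forecaster reasoned that a saturated carbon shifting within a four-membered array would have to bind two centres at once with poor overlap. It reasoned that the groups would help only a little: the carbonyl carbon should attract a migrating carbon of partly carbanionic character, and the methyl group should stabilise that carbon mildly, though this last premise is mistaken, as a methyl group tends to destabilise a simple carbanion. The forecaster argued that the acyclic reactant would have nothing stored to release and that no medium would assist a separation of charge. The cost was therefore expected to exceed that of a hydrogen shift or of a six-centre process. The calculation gives an 87.5 kcal/mol barrier in electronic energy at B3LYP-D3/TZVP in the gas phase (above the reactant as the data set optimised it on its own). On the height: the blind forecast of 57.0 kcal/mol for the barrier in electronic energy at B3LYP-D3/TZVP in the gas phase (above the reactant as the data set optimised it on its own) lies 30.5 kcal/mol under the calculated value. For the two sides the calculation gives a reaction energy of 26.6 kcal/mol in electronic energy at B3LYP-D3/TZVP in the gas phase (between the molecules of the two sides, each as the data set optimised it on its own). For the back reaction it gives a reverse barrier in electronic energy at B3LYP-D3/TZVP in the gas phase (above the separate products, each as the data set optimised it on its own) that comes to 60.9 kcal/mol.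

The geometry of the saddle point is the second question. The forecaster pictured C1 roughly between its old and its new partner, with both partial bonds expected to be stretched beyond a normal single bond. It thought that the forming bond would be the slightly longer of the two, since attachment to the carbonyl carbon should fall a little behind cleavage at the imine carbon. The calculated saddle point shows 1.95 Å for C1-C7 and 1.62 Å for C4-C7 and 2.40 Å for C1-C2 at the transition state. On the forming bond: the forecast of 2.25 Å for C1-C7 is 0.30 Å longer than the calculated value. On the breaking bond at the imine carbon: the forecast of 2.15 Å for C1-C2 is 0.25 Å shorter than the calculated value.

What remains is how far each bond has changed, which is read from bond orders; charges are IAO charges and bond orders are Wiberg bond orders in the IAO basis, at B3LYP-D3(BJ)/def2-SVP on the data set's geometries. At the aldehyde carbon the calculation gives a C1-C7 bond order of 0.55 at the transition state and a C4-C7 bond order of 0.80. As shares of the whole change: C1-C7 stands at 55% of its change in bond order, and C4-C7 stands at 19% of its change in bond order. For the bond at the imine carbon, C1-C2 stands at 80% of its change in bond order. The charges on the two partners of the new bond come out as -0.37 e on C1 and 0.20 e on C7. On the two bonds that the problem asks about: C1-C7 is further along than C4-C7 at the transition state.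

In short: a barrier of 87.5 kcal/mol in electronic energy at B3LYP-D3/TZVP in the gas phase (above the reactant as the data set optimised it on its own); C1-C7 further along than C4-C7 at the transition state.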